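The case under discussion is the rearrangement `O[C@H:8]([C:7]#[CH:5])[CH2:6][C:2]#[N:9]>>O[CH:8]=[C:7]=[CH:5][N:9]=[C:2]=[CH2:6]`, in which the single reactant `[CH:5]#[C:7][C@@H:8](O)[CH2:6][C:2]#[N:9]` passes into the open-chain product `[CH2:6]=[C:2]=[N:9][CH:5]=[C:7]=[CH:8]O`. The drawn structures already tell a good deal. C8 is the carbinol carbon: it carries the hydroxyl group, the ethynyl group made up of C7 and the terminal C5, and the methylene carbon C6. C6 in turn is bonded to C2, the carbon of the cyano group, whose nitrogen is N9. The two ends of the molecule, the terminal alkyne carbon and the nitrile nitrogen, are unconnected in the reactant and are joined in the product.

The list of bond changes can be read directly from the two drawings. N9-C5 forms. C8-C6 breaks. Around these two events the multiple bonds shift: C7-C5, drawn triple, drops to a double bond; C8-C7 rises to a double bond; C6-C2 rises to a double bond; and C2-N9, drawn triple, drops to a double bond. The product thus contains a hydroxy-substituted allene unit, C8, C7 and C5, tied through N9 to a cumulated unit of N9, C2 and C6. Counting the atoms involved, C5, C7, C8, C6, C2 and N9, gives a ring of six reacting atoms at the transition state.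

Several matters are left open by the drawings. Does the path run through one stage or through several? Where on the path does the transition state lie? How far has each of the two sigma-bond changes come at a given point, and how high is the barrier?

Two conventions are needed for what comes next. On the side of the bonding, by bond order is meant the Wiberg bond order in the IAO basis. On the side of the energies, the level is B3LYP-D3(BJ)/def2-SVP in the gas phase and the energies are given in electronic energy, unless something else is named; a barrier is counted from the minimum at the reactant end of the path. As to the overall form, the calculation finds that the path has a single stage.

On the reactant side of the summit, the quantities to inspect are the separation between the nitrile nitrogen and the terminal alkyne carbon, and the length of the bond between the carbinol carbon and the methylene carbon. The calculation gives that at 24% of the stretch of the path in which the bonds change the electronic energy at B3LYP-D3(BJ)/def2-SVP in the gas phase is 33.5 kcal/mol above the minimum at the reactant end of the path, with N9-C5 at 2.21 Å (bond order 0.14), C8-C6 at 1.91 Å (0.70).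

The next matter is the location of the summit itself. According to the calculation, the transition state comes at 48% of the stretch of the path in which the bonds change, and judged by how far the bond changes have come, the transition state is central. For the two sigma bonds taken individually, the calculation gives that C8-C6 is half changed at 41% of the stretch of the path in which the bonds change, and that N9-C5 is half changed at 51% of that stretch.

Beyond the summit the same two distances remain the ones to watch, now with attention to what is left of the old carbon-carbon contact and to the state of the new carbon-nitrogen link. The calculation gives that at 77% of the stretch of the path in which the bonds change the electronic energy at B3LYP-D3(BJ)/def2-SVP in the gas phase is 33.1 kcal/mol above the minimum at the reactant end of the path, with N9-C5 at 1.51 Å (bond order 0.91), C8-C6 at 2.55 Å (0.09).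

There remains the height of the summit. For the path just followed the calculation yields a barrier of 43.8 kcal/mol in electronic energy above the minimum at the reactant end of the path at B3LYP-D3(BJ)/def2-SVP in the gas phase. A single-point evaluation on the same geometries yields a barrier of 52.1 kcal/mol in electronic energy above the minimum at the reactant end of the path at ωB97M-V/def2-TZVP//B3LYP-D3(BJ)/def2-SVP in the gas phase.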